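`C[C:9](=[CH2:8])/[CH:4]=[CH:1]/Cl.CNC(=O)[CH:3]=[CH2:7]>>CNC(=O)[C@H:3]1[CH2:8][C:9](C)=[CH:4][C@@H:1](Cl)[CH2:7]1`

`C[C:9](=[CH2:8])/[CH:4]=[CH:1]/Cl.O=C[CH:3]=[CH2:7]>>C[C:9]1=[CH:4][C@@H:1](Cl)[CH2:7][C@@H:3](C=O)[CH2:8]1`

The pair shown is made of two reactions of a single class: from left to right as drawn, a Diels-Alder reaction each time.

The methylcarbamoyl member and the formyl member start from the same molecule, `[CH2:8]=[C:9](C)/[CH:4]=[CH:1]/Cl`, a chain of the four carbons C8, C9, C4 and C1 with double bonds at C8-C9 and C4-C1, chlorine on C1 and a methyl group on C9. Beside it on the left-hand side stands `[CH2:7]=[CH:3]C(=O)NC` in the methylcarbamoyl member and `[CH2:7]=[CH:3]C=O` in the formyl member, each with a double bond between C3 and the methylene end C7. The right-hand side of each reaction is a single molecule with a six-membered carbon ring made up of C3, C8, C9, C4, C1 and C7. Two bonds form in both reactions, C8-C3 and C1-C7. C9-C4 rises to a double bond. Each of C8-C9, C4-C1 and C3-C7 drops to a single bond. The one group that is changed, methylcarbamoyl in one member and formyl in the other, sits directly on C3, an atom whose bonds change. On the left-hand side C3 is a carbon of the double bond to C7; on the right-hand side it is a ring carbon bonded to both C7 and C8.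

One definition serves both members: right-hand side less left-hand side, taken between the separate, relaxed molecules of the two sides; the four reaction energies are computed at B3LYP-D3(BJ)/def2-SVP for the gas phase; lower means further towards the negative; at 1.0 kcal/mol or less apart, two reaction energies are too close to call; neither kind of energy has structures of its own: structures and harmonic frequencies are those of B3LYP-D3(BJ)/def2-SVP; the conditions behind a free energy are an ideal gas at 1 atm for each molecule, and 298.15 K; where two molecules become one, the free motion of two is traded for vibration in one, and the entropy so lost puts the reaction energy in free energy above the electronic one.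

In electronic energy, -47.4 kcal/mol is computed as the reaction energy of the methylcarbamoyl member, -45.7 kcal/mol as that of the formyl member, so that the methylcarbamoyl member lies 1.7 kcal/mol lower.

Taken in free energy, the reaction energy is -28.9 kcal/mol in the methylcarbamoyl member's case and -27.5 kcal/mol in the formyl member's; the two differ by 1.4 kcal/mol, with the methylcarbamoyl member the lower.

On paper, the formyl member's reaction forwards and the methylcarbamoyl member's backwards add up to an exchange, whose energy is the formyl member's reaction energy less the methylcarbamoyl member's.

The shifts from electronic energy to free energy are +18.5 kcal/mol (the methylcarbamoyl member) and +18.2 kcal/mol (the formyl member); with its sign, the difference is +1.7 kcal/mol before and +1.4 kcal/mol after the change, 0.3 kcal/mol apart.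

From 3,821 reactions of this class 3,577 pairs were formed and counted: by size, reaction energies shift by 18.9 kcal/mol in the median and differences change by 0.4 kcal/mol; eight in ten differences change by no more than 0.8 kcal/mol; 2,301 pairs can be ranked in electronic energy, and in free energy the ranking is unchanged in 2,071, reversed in none and lost, as too close, in 230; that count includes this pair.

On a further pair from this class, the difference in electronic energy serves as the estimate in free energy, to within 0.8 kcal/mol eight times out of ten; the lower member stays the lower in 2,071 of 2,301 pairs that can be ranked; the 0.4 kcal/mol of a difference compares with 18.9 kcal/mol for a reaction energy on its own: at least double; agreement between the two settings is counted; the accuracy of the harmonic treatment is a separate matter.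

Held against that rule, this pair's difference changes by 0.3 kcal/mol, within the rule's 0.8 kcal/mol; the ranking is the same both times: the methylcarbamoyl member lies lower in electronic energy and in free energy.

How often such an estimate holds was counted on some computed cases of the class; for further cases it may hold less often.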